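`CC(=O)[CH:3]=[N+:9]=[N-:1].C[C:7]#[C:4]c1ncco1`

C3-C4 and N1-C7 are the two bonds you have to make in `CC(=O)[CH:3]=[N+:9]=[N-:1].C[C:7]#[C:4]c1ncco1>>CC(=O)[C@H:3]1[N:9]=[N:1][C:7](C)=[C:4]1c1ncco1`. Is any bond lost outright? Read the drawing and you find none. What you see is C3-N9, which drops to a single bond, and C4-C7, a triple bond on the left and a double bond on the right. N9-N1 is drawn double on both sides of the arrow.

What carries what? C3 bears the acetyl group and one hydrogen, N9 is the central nitrogen with the formal plus charge, and N1 is the end nitrogen with the formal minus charge. On the other molecule, C7 bears the methyl group and C4 bears the oxazole ring. In the product the new ring runs C3, N9, N1, C7, C4 and back to C3, five atoms in all. The step drawn here, read from left to right, is a 1,3-dipolar cycloaddition of a diazo compound to an alkyne.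

Where does the geometry come from? The saddle point and the minima on both sides were optimised at B3LYP-D3(BJ)/def2-SVP. At the saddle point the reacting atoms form a ring of five atoms, and the carbonyl group on C3 is s-cis: its oxygen lies on the same side of its bond to C3 as the double bond C3-N9. You then have two further levels, B3LYP/6-31G(d) and PBE0-D3(BJ)/def2-TZVP, each a single point on those structures. So two questions are open for you. How far does the barrier differ from one level to the next? And how high is it at each?

The setting, unless another is named: electronic energy, B3LYP-D3(BJ)/def2-SVP, the gas phase, with a barrier measured from the complex of the two partners.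

Begin with the second level you met above. In electronic energy in the gas phase, the change from B3LYP-D3(BJ)/def2-SVP to B3LYP/6-31G(d)//B3LYP-D3(BJ)/def2-SVP moves the barrier, counted from the complex of the two partners, by 0.4 kcal/mol: the two values count as about the same. Now take the third level. In electronic energy in the gas phase, the change from B3LYP-D3(BJ)/def2-SVP to PBE0-D3(BJ)/def2-TZVP//B3LYP-D3(BJ)/def2-SVP moves the barrier, counted from the complex of the two partners, by 0.6 kcal/mol: the two values count as about the same.

Only now come the barriers themselves, with the geometry's own level at the head. Level after level on the same structures (the saddle point and the minima on both sides, from B3LYP-D3(BJ)/def2-SVP), the barrier in electronic energy above the complex of the two partners in the gas phase reads 24.8 kcal/mol at B3LYP-D3(BJ)/def2-SVP, 25.2 kcal/mol at B3LYP/6-31G(d) and 24.2 kcal/mol at PBE0-D3(BJ)/def2-TZVP.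

Now look at the two ends of the path. For the whole step, the calculation gives a reaction energy of -37.3 kcal/mol in electronic energy between the minima at the two ends of the path at B3LYP-D3(BJ)/def2-SVP in the gas phase. Next comes a reaction energy of -38.7 kcal/mol in electronic energy between the minima at the two ends of the path at B3LYP/6-31G(d)//B3LYP-D3(BJ)/def2-SVP in the gas phase, and then a reaction energy of -44.0 kcal/mol in electronic energy between the minima at the two ends of the path at PBE0-D3(BJ)/def2-TZVP//B3LYP-D3(BJ)/def2-SVP in the gas phase.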